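`Fc1c[c:2]([N:8]=[N+:4]=[N-:7])[n:1]cn1>>Fc1c[c:2]2[n:8][n:4][n:7][n:1]2cn1`

`c1c[c:2]([N:8]=[N+:4]=[N-:7])[n:1]cn1>>c1c[c:2]2[n:8][n:4][n:7][n:1]2cn1`

Each of the two reactions drawn here, read from left to right, is an azide-tetrazole ring closure.

The fluoro member and the hydrogen member share the same reacting atoms. Each reactant is a pyrimidine, a six-membered ring of four carbon atoms and two nitrogen atoms, with an azide group on carbon C2. The azide chain runs from C2 through N8 and N4 to N7; as drawn, N4 bears a formal positive charge and N7 a formal negative charge. C2 has the ring nitrogen N1 as a neighbour. In both reactions, N1-N7 forms, which joins the end of the azide chain to the ring nitrogen. No bond breaks as drawn. C2-N8, drawn single in each reactant, rises to a double bond, and N4-N8, drawn double, drops to a single bond. The one group that differs stands on an unlabelled ring carbon: the fluoro member has a fluorine atom there, and the hydrogen member has a hydrogen atom. That carbon is separated from C2 by one ring carbon and stands across the ring from N1, so it is neither a reacting atom nor a neighbour of one. Each product is neutral and bicyclic, with a five-membered tetrazole ring fused to the six-membered ring. The new ring consists of C2, N8, N4, N7 and N1, and it shares C2 and N1 with the old one.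

All barriers here are electronic energies in the gas phase; no lower barrier is named where the two lie within 1.0 kcal/mol; each structure is the one optimised at B3LYP-D3(BJ)/def2-SVP, whatever the level of its energy; either member's barrier starts from the reactant at its lowest located minimum.

At B3LYP/def2-SVP the barrier is 23.2 kcal/mol for the fluoro member and 21.6 kcal/mol for the hydrogen member; the gap is 1.6 kcal/mol, and the lower barrier is the hydrogen member's.

At B3LYP-D3(BJ)/def2-SVP one finds a barrier of 22.6 kcal/mol for the fluoro member and of 21.0 kcal/mol for the hydrogen member; the hydrogen member's is the lower by 1.6 kcal/mol.

The change from B3LYP/def2-SVP to B3LYP-D3(BJ)/def2-SVP moves the fluoro member's barrier by -0.6 kcal/mol and the hydrogen member's by -0.6 kcal/mol; the gap, the hydrogen member's barrier less the fluoro member's, stays at -1.6 kcal/mol: unchanged to the tenth.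

Taking the counted pairs of the class together, 424 pairs of 368 reactions, by size, the median move is 0.6 kcal/mol for a barrier and 0.1 kcal/mol for a gap, and eight gaps of ten move by 0.1 kcal/mol or less; where the gap is called at B3LYP/def2-SVP, in 86 pairs, the order holds at B3LYP-D3(BJ)/def2-SVP in 79, turns in none and is too close to call in 7; the count takes in this pair too.

With a further pair of the class in view, take the gap at B3LYP/def2-SVP as the estimate of the gap at B3LYP-D3(BJ)/def2-SVP, usually to within 0.1 kcal/mol; a single barrier is another matter: its median move, 0.6 kcal/mol, is at least twice the gap's, 0.1 kcal/mol; these numbers leave aside how near either level comes to the truth.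

The gap of this pair moves by 0.0 kcal/mol, which lies within the 0.1 kcal/mol that covers eight cases of ten; the hydrogen member has the lower barrier at B3LYP/def2-SVP and at B3LYP-D3(BJ)/def2-SVP alike: the order holds.

How often such an estimate holds was counted on some computed cases of the class; for further cases it may hold less often.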